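`N#C[C:4]#[N+:5][O-:3].O=C[C:8](F)=[CH2:9]`

The bonds to be made are C4-C9 and O3-C8, and none breaks in the reaction as drawn: `N#C[C:4]#[N+:5][O-:3].O=C[C:8](F)=[CH2:9]>>N#C[C:4]1=[N:5][O:3][C@:8](F)(C=O)[CH2:9]1`. The step drawn here, read from left to right, is a 1,3-dipolar cycloaddition of a nitrile oxide to an alkene. The nitrile oxide `N#C[C:4]#[N+:5][O-:3]` carries a cyano group on its carbon, C4; N5 bears a formal positive charge and the terminal atom O3 a formal negative one. The alkene `[CH2:9]=[C:8](F)C=O` has a methylene end, C9, and a substituted end, C8, which bears a fluorine atom and a formyl group. The new bonds close a five-membered ring of C4, N5, O3, C8 and C9 in the product `N#C[C:4]1=[N:5][O:3][C@:8](F)(C=O)[CH2:9]1`. C4-N5 is a triple bond in the reactant and a double bond in the product, where both formal charges are gone. C9-C8 drops to a single bond. C8 is the stereocentre of the product, bonded to fluorine, the formyl carbon, O3 and C9. The transition state is s-cis: the non-reacting carbonyl group on C8 has its oxygen on the same side of its bond to C8 as the double bond C9-C8. The structures are the gas-phase ones throughout, and a solvent model is laid on them in single-point calculations; every barrier here is an electronic energy at B3LYP-D3(BJ)/def2-SVP; as its zero a barrier has the separated molecules. For this step the calculation gives a barrier of 7.8 kcal/mol in the gas phase and of 8.0 kcal/mol in a conductor-like polarizable continuum model of toluene; that makes a shift of +0.2 kcal/mol. With 1,540 steps of this class counted, a median shift of +0.9 kcal/mol is found, and a span of +0.5 kcal/mol to +1.5 kcal/mol for eight of ten; this step is one of the counted; it lies below that span. Turning to a further step of this class, the estimate of the barrier in the conductor-like model of toluene is the value in the gas phase plus 0.9 kcal/mol; that estimate has a margin of 0.6 kcal/mol, the farthest that the span runs from its median; the margin is as wide as the shift scatters in the class and says nothing of a model's accuracy; the margin of this class is larger than half of its median shift (0.6 kcal/mol against 0.9 kcal/mol): in eight of ten counted steps the barrier shifts the same way, by +0.5 kcal/mol at one end and +1.5 kcal/mol at the other. Worked through for this step, 7.8 kcal/mol plus 0.9 kcal/mol equals 8.7 kcal/mol; the barrier computed in the conductor-like model of toluene is 8.0 kcal/mol, a distance of 0.7 kcal/mol, outside the margin; with nothing added the gap would be 0.2 kcal/mol: on this step the rule does worse than leaving the barrier as it is.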